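Nitrogen atoms alone sit next to the metal in the copper complex of this step, which meets an aryl bromide: `O=C(O)CCN1C(=O)/C(=C/c2cc(Cl)c[c:4]([Br:2])c2)SC1=S.[Cu:3]<-1([N:1]2CCCC2=O)<-[n]2ccccc2-c2[n]1cccc2>>[Cu:3]<-1([N:1]2C(=O)CCC2)([Br:2])([c:4]2cc(/C=C3/C(N(C(=S)S3)CCC(=O)O)=O)cc(Cl)c2)<-[n]2c(-c3[n]1cccc3)cccc2`

The ligands on Cu3 at the start include bipyridine and a deprotonated pyrrolidinone. The bipyridine holds Cu3 through the nitrogen of each of its pyridine rings, and these rings are joined to each other by a single carbon-carbon bond. N1 is the ring nitrogen of the lactam, and it carries the carbonyl carbon of that ring as a neighbour. OrbMol v2 (a neural network potential) produced coordinates and energies. The partner is a benzene ring that carries Br2 on C4 and a chlorine on another ring carbon. A third ring position bears an alkene link to a rhodanine ring, whose ring nitrogen carries a propanoic acid group. These outer groups stay as drawn, and the action lies at Cu3, C4 and Br2. As the drawing has it, Cu3-C4 and Cu3-Br2 form while C4-Br2 breaks. In the end drawing, Cu3 carries the aryl group through C4, then Br2, N1 and the bipyridine. What happens here is the cleavage of an aryl-halogen bond at a neutral copper complex, an oxidative addition.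

The drawing leaves several matters open. Do the partners begin as separate species or as a single unit? The two molecules lie together as one complex at the start. Does C4 already touch the metal in that unit? The aryl halide is not yet bound to Cu3 at the start, and its approach is part of the climb. Which spin state applies along the path? The complex was taken as a singlet throughout.

How far does the cleavage run at each point? C4-Br2 is 1.89 Å in the first minimum, 2.31 Å at the saddle and 3.01 Å in the second minimum. How firmly does the metal hold the aryl carbon once the climb is over? Cu3-C4 is 2.00 Å in the transition structure and 1.90 Å in the second minimum. What becomes of the bromine on the metal after the top? Cu3-Br2 goes from 2.34 Å in the transition state to 2.32 Å in the second minimum. Does the lactam nitrogen stay on the metal throughout? Cu3-N1 is 1.95 Å in the transition structure and 1.89 Å in the second minimum. How do the groups on Cu3 arrange themselves around it? At the saddle point the angle C4-Cu3-Br2 is 64°, in the second minimum 91°. At the saddle point the angle N1-Cu3-C4 is 89°, in the second minimum 81°.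

What does the climb cost? OrbMol v2 was fitted to ωB97M-V/def2-TZVPD, and a small network trained at that level on similar steps corrected its electronic energies. Zero-point energy is left out of the electronic energies. Gas-phase electronic energy is meant, counted from the starting form. Reaching the transition state takes an activation barrier of 38.0 kcal/mol. A single arrangement and conformer of the partners was followed, and a lower one may exist. What remains of the climb at the end of the step? The second minimum sits 30.7 kcal/mol above the first and has a return barrier of 7.3 kcal/mol. At the end of this step one nitrogen of the chelating ligand is held only loosely by copper.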